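As drawn in `CO/[CH:6]=[CH:5]/[CH2:3][B:9](F)F>>CO[C@@H:6]([CH:5]=[CH2:3])[B:9](F)F`, the reactant carries a methoxy group on C6 and a difluoroboryl group on C3, with C5 standing between these two carbons. As drawn, from left to right, this step is a 1,3-borotropic shift of an allylboron compound. The reactant is an open chain of three carbons, C3, C5 and C6, capped at one end by boron and at the other by oxygen. C6 is a vinylic carbon: it bears the methoxy oxygen and one hydrogen, and a double bond joins it to C5. C5 bears one hydrogen, and the methoxy group and C3 are drawn trans across that double bond. C3 is a methylene carbon, joined by single bonds to C5 and to B9. B9 bears two fluorine atoms and C3 as its three substituents. Neither structure as drawn has a formal charge on any atom. Both sides hold the same atoms: the product is an isomer of the reactant. B9 exchanges one carbon partner for another: the B9-C3 bond breaks and the B9-C6 bond forms. In the same step, C5-C6 drops to a single bond and C3-C5 rises to a double bond. In the product `[CH2:3]=[CH:5][C@H:6](OC)[B:9](F)F`, C6 now bears boron, the methoxy oxygen, one hydrogen and a vinyl group, and one configuration is drawn at this new stereocentre. C3 is now the terminal methylene carbon of that vinyl group. B9 keeps both fluorine atoms. Electronic energies in the gas phase, barriers from the reactant at its lowest located minimum; both levels on geometries from B3LYP-D3(BJ)/def2-SVP. At B3LYP-D3(BJ)/def2-SVP this step's barrier is 40.3 kcal/mol, at ωB97M-V/def2-TZVP 40.1 kcal/mol: a move by -0.2 kcal/mol. The 131 steps of its class computed alike show -1.6 kcal/mol in the median for that change, eight of ten between -2.9 kcal/mol and -0.5 kcal/mol: this step lies over the upper end of that span. The barrier at B3LYP-D3(BJ)/def2-SVP with the class's median added came within 1.3 kcal/mol of the barrier at ωB97M-V/def2-TZVP in eight of ten or more of these steps: allow for as much on a next step of the class. For this step the sum did not come within the allowance: 38.7 kcal/mol, 1.4 kcal/mol from its barrier at ωB97M-V/def2-TZVP; taken as it is, the barrier at B3LYP-D3(BJ)/def2-SVP misses that at ωB97M-V/def2-TZVP by 0.2 kcal/mol; this step is itself among the 131 steps counted.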